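`[N-:1]=[N+:6]=[O:4].C=CC[CH:5]=[CH2:9]`

O4-C9 and N1-C5 are the new bonds in `[N-:1]=[N+:6]=[O:4].C=CC[CH:5]=[CH2:9]>>C=CC[C@@H:5]1[N:1]=[N:6][O:4][CH2:9]1`. The step drawn here, read from left to right, is a 1,3-dipolar cycloaddition of nitrous oxide to an alkene. Nothing comes apart outright: O4-N6 drops to a single bond, and C9-C5 drops to a single bond. On the left stands a chain of three atoms, N1, N6 and O4, with the formal negative charge on N1 and the formal positive charge on N6. Beside it stands a chain of five carbons with a double bond at each end. The double bond that reacts is C9-C5: C9 is a methylene end with two hydrogens, and C5 bears one hydrogen and the allyl group. The product `C=CC[C@H:5]1[CH2:9][O:4][N:6]=[N:1]1` is one molecule with a five-membered ring, and it carries no formal charges. The ring runs from N1 through N6, O4 and C9 to C5, with a double bond between N1 and N6 and single bonds elsewhere. C5 is a stereocentre as drawn. Both levels are run on one set of geometries, from B3LYP-D3(BJ)/def2-SVP; each reaction energy is taken between the separate, relaxed molecules of the two sides; the energies are electronic, in the gas phase. This step's reaction energy is -4.4 kcal/mol at B3LYP/def2-SVP and -9.1 kcal/mol at B3LYP-D3(BJ)/def2-SVP; that is a shift of -4.7 kcal/mol. In this class, with 152 steps counted, the shift has its median at -5.1 kcal/mol; -6.3 kcal/mol to -3.9 kcal/mol holds eight of ten; this step, one of those counted, lies inside that span. As to a further step of the class, take 5.1 kcal/mol off its reaction energy at B3LYP/def2-SVP to estimate the one at B3LYP-D3(BJ)/def2-SVP, with a margin of 1.2 kcal/mol (how far the span above reaches from its median); such a margin covers the move from one level to the other and says nothing of the error left at the second. Worked on this step, -4.4 kcal/mol less 5.1 kcal/mol makes -9.5 kcal/mol; at B3LYP-D3(BJ)/def2-SVP the calculation gives -9.1 kcal/mol; the difference, 0.4 kcal/mol, is inside the margin.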